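Notes to self on this step, as drawn: `c1c([c:6]([O-:3])c2n1CCCN(Cc1ccc(F)cc1)C2=O)C(=O)OCC.[CH3:1][Cl:4]>>c1([c:6](c2n(CCCN(Cc3ccc(F)cc3)C2=O)c1)[O:3][CH3:1])C(OCC)=O.[Cl-:4]`. O3 carries the formal negative charge and is bonded to C6, a ring carbon. One neighbour of C6 bears the ethyl ester group and the other bears the amide carbonyl of the second ring. C1 is a methyl carbon with three hydrogens, bonded to Cl4. In the product O3 is bonded to C1 and chloride stands alone. So O3-C1 forms and C1-Cl4 breaks.

What happens here is a displacement of halide from an alkyl halide by an aryloxide.

The forecaster reasoned that O3 was a poor nucleophile for an oxide. It reasoned that the charge on O3 spread through C6 into the ester group and the ring carbonyl. It thought that part of this stabilisation must be given up at the transition state, and it expected that cost to push the barrier up. The forecaster also expected some electrostatic repulsion from the two flanking carbonyl groups. Weak contacts of the methyl hydrogens with oxygen atoms should be partly lost at the aligned geometry, and the free energy correction should add a little more. The forecaster pictured a roughly central transition state, and it expected C1-Cl4 to be stretched and O3-C1 to be partly made.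

Now the geometry. The reactant side has C1-Cl4 of length 1.82 Å at the reactant end of the path. The saddle point shows 2.00 Å for O3-C1 and 2.25 Å for C1-Cl4 at the saddle. The product has O3-C1 of length 1.44 Å at the product end of the path. Around C1 the computed structure shows O3-C1-Cl4 at 177° at the saddle point.

The blind guess of 1.96 Å for O3-C1 in the transition state is 0.04 Å shorter than the calculated value. On the chlorine side, the forecast of 2.17 Å for C1-Cl4 is 0.08 Å shorter than the calculated value.

How far have the bonds changed? GFN2-xTB supplied charges and Wiberg bond orders. The calculation yields a bond order of 0.36 for O3-C1 at the transition state, beside a bond order of 0.51 for C1-Cl4 and a bond order of 1.37 for C6-O3.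

Which partner gives up charge? The substrate has given up charge at the transition state, and the chloromethane has taken up charge at the saddle point.

What is the barrier?

A neural network potential named OrbMol v2 supplied both geometries and energies. Energies are gas-phase free energy (298 K, 1 atm, low modes treated after Grimme), measured from the complex of both partners, unless noted. The step has a barrier that comes to 15.4 kcal/mol. The blind guess of 24.0 kcal/mol for the barrier lies 8.6 kcal/mol over the calculated value. A single starting conformer underlies the barrier. The potential mimics ωB97M-V/def2-TZVPD.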